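The forecaster had the drawn structures and the list of bonds that change in front of it, and it had no energy, no length and no bond order from any calculation. What it saw was this: `C1N([C@@H](C(N(C[C@:4]([O-:5])([NH+:6]2CCCC2)OCC(F)(F)F)C(=O)CF)=O)CC1)C(OCc1ccccc1)=O.[O:7]=[c:1]1cccc[nH:3]1>>O=C(OCc1ccccc1)N1[C@@H](C(=O)N(C(CF)=O)C[C@:4]([OH:5])([N:6]2CCCC2)OCC(F)(F)F)CCC1.[c:1]1([OH:7])[n:3]cccc1`. What happens here is a proton relay through 2-pyridone which converts a zwitterionic tetrahedral adduct into the neutral form.

A sceptic asks first what the drawing settles. In the substrate, C4 carries O5 with its negative charge, the trifluoroethoxy group and the ring nitrogen N6, which bears H6 and a positive charge. In the pyridone, H3 sits on N3 and O7 is double-bonded to C1. O5-H3 and H6-O7 form, while N6-H6 and N3-H3 break. The drawing also settles that O7-C1 drops to a single bond. It leaves open how high the barrier is and how long N3-H3 and H6-O7 are at the saddle point.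

The forecaster reasoned that the charges should be badly unbalanced in the gas phase. It expected O5 to be a very strong base, and it judged the ammonium on C4 to be unusually acidic. The forecaster concluded that neutralising this charge separation should be strongly downhill, and that the barrier should be small. It assumed a negligible entropy cost, and that lost zero-point energy should lower the free barrier further.

The forecaster pictured O5 pulling on H3 ahead of the other transfer because O5 should be the strongest base present. It reasoned that this should leave a pyridonate-like ring whose O7 would be basic enough to strip H6 from N6. It expected H3 to lie closer to O5 than to N3 at the saddle. H6 should be roughly shared or sit somewhat closer to N6.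

What kind of numbers can test all this? The neural network potential OrbMol v2 yielded the structures and energies. Values are gas-phase free energy (low modes treated after Grimme, 298 K, 1 atm), measured from the minimum on the reactant side; in that minimum the molecules lie together as one complex.

How do the two sides of the step compare in energy? The calculation returns a 0.7 kcal/mol reaction energy, between the minima at either end, the products staying together as one complex. At this level and between these minima, the step is slightly uphill, not strongly downhill as the forecaster guessed. And how high is the saddle point? The step needs a 4.1 kcal/mol barrier. The blind guess of 3.0 kcal/mol for the barrier lies 1.1 kcal/mol under the calculated value. Only one starting arrangement and conformer of the partners was followed.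

Energy alone says nothing about the shape of the saddle point, so the bonds must be asked one at a time. Begin with the pyridone's own hydrogen. Here the calculation gives N3-H3 of length 1.05 Å at the path's reactant end and N3-H3 measuring 1.41 Å at the saddle point. The forecast of 1.45 Å for N3-H3 is 0.04 Å longer than the calculated value.

And what of O5, the atom that gains H3? The optimised structures set O5-H3 measuring 0.99 Å at the product end beside an O5-H3 separation of 1.11 Å at the saddle.

The other breaking bond needs the same check, with N6-H6 at 1.04 Å at the reactant end of the path and N6-H6 measuring 1.12 Å at the transition state. N3-H3 at the saddle, 1.41 Å, is longer than N6-H6, 1.12 Å.

Lengths are one measure, and a sceptic wants a second. The Wiberg bond orders are those of GFN2-xTB. Around H3 stand N3-H3 with a bond order of 0.31 at the transition state and O5-H3 with a bond order of 0.55. Around H6 stand N6-H6 with a bond order of 0.64 and H6-O7 with a bond order of 0.24. Beside them come O5-C4 with a bond order of 1.10 and O7-C1 with a bond order of 1.37.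

One distance remains to be asked about, the contact of H6 with the pyridone's oxygen. The computed structures set H6-O7 measuring 0.99 Å at the end of the path beside H6-O7 measuring 1.43 Å at the saddle. The forecast of 1.40 Å for H6-O7 is 0.03 Å shorter than the calculated value. The potential imitates ωB97M-V/def2-TZVPD. A shift fitted to DFT on steps of this kind lowered the energy of the saddle point by three tenths of a kcal/mol.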